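The forecaster could see the structures and the bonds that change, and it saw no number of the calculation. The drawn reaction is `CC[N+:6](=[CH2:2])[O-:9].CC[CH:3]=[C:5](C)C>>CC[N:6]1[CH2:2][C:5](C)(C)[C@@H:3](CC)[O:9]1`. As drawn, from left to right, this step is a 1,3-dipolar cycloaddition of a nitrone to an alkene. Partner A is `[CH2:2]=[N+:6]([O-:9])CC`, which bears C2, N6 and O9, and partner B is `CC[CH:3]=[C:5](C)C`, which bears C3 and C5.

The drawing alone shows a good deal. In partner A, N6 carries an ethyl group and a formal positive charge, O9 carries a formal negative charge, and C2 is a methylene end joined to N6 by a double bond. In partner B, C3 and C5 share a double bond; C3 bears an ethyl group and one hydrogen, while C5 bears two methyl groups. Two bonds form, C2-C5 and O9-C3, and a ring of five atoms closes in the order N6, C2, C5, C3, O9. C2-N6 drops to a single bond, and C5-C3 drops to a single bond. In the product, C5 is a quaternary carbon.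

The forecaster reasoned from these substituents. It judged C5 to be the difficult end for C2 to reach. It expected C3 to be the open end of the alkene. The forecaster assumed that O9 would act as the nucleophilic end of the dipole. It expected O9-C3 to close ahead of C2-C5 and to be clearly the shorter of the two at the transition state. For the barrier, the forecaster reasoned that two unactivated partners would already demand a cost. It expected the placing of C2 at the substituted end of the alkene to add to that cost. It guessed a single figure for the barrier above the complex of the two partners. The forecaster concluded that the transition state should be central overall, with the oxygen-carbon bond in advance of the carbon-carbon bond.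

The forming bonds come first. In the optimised saddle point the calculation has a C2-C5 distance of 2.14 Å at the transition state, and the forecast of 2.35 Å for C2-C5 is 0.21 Å longer than the calculated value. On the oxygen side, the structure has an O9-C3 distance of 2.17 Å, and the forecast of 2.10 Å for O9-C3 is 0.07 Å shorter than the calculated value and counts as a hit. The finished ring has a C2-C5 distance of 1.56 Å at the product end of the path and an O9-C3 distance of 1.45 Å.

How far have the bonds come at the saddle point? The charges are IAO charges and the bond orders are of Wiberg's kind, in the IAO basis, at B3LYP-D3(BJ)/def2-SVP. The forming bonds carry a bond order of 0.40 for C2-C5 at the transition state and a bond order of 0.33 for O9-C3. In the frameworks of the partners, the same structure has a bond order of 1.36 for C2-N6, a bond order of 1.45 for C5-C3 and a bond order of 1.20 for N6-O9. Expressed as progress, C2-C5 has covered 42% of the way to its product bond order, and O9-C3 has covered 36% of the way to its product bond order. The blind forecast that O9-C3 would close ahead of C2-C5 and be clearly the shorter does not hold. The two forming bonds have made 39% of their change in bond order on average. The blind forecast that the transition state would be central does not hold: the transition state is early.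

The frontier orbitals offer a further reading of the two partners. The gap from the HOMO of partner B to the LUMO of partner A at B3LYP-D3(BJ)/def2-SVP, 5.7 eV, is smaller than the gap from the HOMO of partner A to the LUMO of partner B at B3LYP-D3(BJ)/def2-SVP, 6.7 eV. As for charge passing between the partners, partner A has taken up 0.04 e of charge at the transition state, and partner B has given up 0.04 e of charge at the transition state.

The energies remain. What follows is electronic energy at ωB97M-V/def2-TZVP on geometries from B3LYP-D3(BJ)/def2-SVP in the gas phase, with each barrier counted from the complex of the two partners, wherever nothing else is named. The path computed for this step runs through the endo saddle point, though the exo one is lower in energy. For the step as a whole, the calculation gives a reaction energy of -27.2 kcal/mol between the minima at the two ends of the path, in electronic energy at ωB97M-V/def2-TZVP//B3LYP-D3(BJ)/def2-SVP in the gas phase. The climb to the saddle point comes out as a 20.8 kcal/mol barrier above the complex of the two partners, in electronic energy at ωB97M-V/def2-TZVP//B3LYP-D3(BJ)/def2-SVP in the gas phase. The blind forecast of 20.0 kcal/mol for the barrier in electronic energy above the complex of the two partners at ωB97M-V/def2-TZVP//B3LYP-D3(BJ)/def2-SVP in the gas phase lies 0.8 kcal/mol under the calculated value and counts as a hit.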